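Bonds to make in `CCS/[CH:6]=[CH:2]/[CH:7]=[CH2:8].FC[CH:4]=[O:9]>>CCS[C@@H:6]1[CH:2]=[CH:7][CH2:8][O:9][C@@H:4]1CF`: C6-C4 and C8-O9. Two bonds form, both between the partners, and each links one end of the carbon chain C6, C2, C7, C8 to one atom of the aldehyde group. C4-O9 drops to a single bond. C6-C2 drops to a single bond, C7-C8 drops to a single bond, and C2-C7 rises to a double bond. The ethylsulfanyl group stays on C6 and the fluoromethyl group stays on C4, so these substituents end up on neighbouring carbons of a six-membered ring made of C6, C2, C7, C8, O9 and C4. As drawn, from left to right, this step is a hetero-Diels-Alder reaction of a diene with a heterodienophile. The transition state on this path is endo, and its reacting atoms form a ring of six atoms.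

Open points: how high is that saddle point, in which kind of energy, and counted from what? What happens to the number when the kind of energy changes? What happens when the zero changes?

Here the level is ωB97M-V/def2-TZVP//B3LYP-D3(BJ)/def2-SVP in the gas phase, energies are told in electronic energy and a barrier is measured from the separated molecules, save where something else is named. This saddle point carries a barrier that comes to 25.3 kcal/mol in electronic energy above the separated molecules at ωB97M-V/def2-TZVP//B3LYP-D3(BJ)/def2-SVP in the gas phase.

Next kind, zero-point energy: here the saddle point has a barrier that comes to 28.3 kcal/mol in electronic energy with zero-point energy above the separated molecules at ωB97M-V/def2-TZVP//B3LYP-D3(BJ)/def2-SVP in the gas phase. For enthalpy the calculation has a barrier that comes to 26.9 kcal/mol in enthalpy above the separated molecules at ωB97M-V/def2-TZVP//B3LYP-D3(BJ)/def2-SVP in the gas phase.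

What a rate expression takes as its activation term is the gap between the transition state and its starting point, thermal and entropy terms included. Now free energy itself: the saddle point carries a barrier that comes to 42.9 kcal/mol in free energy (harmonic, 1 atm) above the separated molecules at ωB97M-V/def2-TZVP//B3LYP-D3(BJ)/def2-SVP in the gas phase. Treating the low modes after Grimme brings a barrier that comes to 42.8 kcal/mol in free energy (low modes after Grimme, 1 atm) above the separated molecules at ωB97M-V/def2-TZVP//B3LYP-D3(BJ)/def2-SVP in the gas phase. The standard state comes next, and with it a barrier that comes to 41.1 kcal/mol in free energy (harmonic, 1 M) above the separated molecules at ωB97M-V/def2-TZVP//B3LYP-D3(BJ)/def2-SVP in the gas phase. With both switched at once, the count stands at a barrier that comes to 40.9 kcal/mol in free energy (low modes after Grimme, 1 M) above the separated molecules at ωB97M-V/def2-TZVP//B3LYP-D3(BJ)/def2-SVP in the gas phase. Note to self: write down the kind, the zero and the standard state every time I copy one of these.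

Where does the count begin? Up to here everything starts from the separated molecules. The two partners also have a complex at the reactant end of the path, and that minimum is a starting point of its own. The same saddle point then carries a barrier that comes to 29.7 kcal/mol in electronic energy above the complex of the two partners at ωB97M-V/def2-TZVP//B3LYP-D3(BJ)/def2-SVP in the gas phase. In free energy the same zero brings a barrier that comes to 34.4 kcal/mol in free energy (harmonic, 1 M) above the complex of the two partners at ωB97M-V/def2-TZVP//B3LYP-D3(BJ)/def2-SVP in the gas phase.

And how far apart do the two zeros lie? Counted from the complex of the two partners the barrier in electronic energy at B3LYP-D3(BJ)/def2-SVP in the gas phase is 7.4 kcal/mol higher than counted from the separated molecules. Keep basis-set superposition in mind: with a double-zeta basis, partners that sit close use each other's basis functions, so the complex and the saddle point both come out a few kcal/mol too low relative to the separated molecules.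

And where does the step lead? The step has a reaction energy of -18.6 kcal/mol in electronic energy between the minima at the two ends of the path at ωB97M-V/def2-TZVP//B3LYP-D3(BJ)/def2-SVP in the gas phase. The path has a reaction energy of -15.8 kcal/mol in electronic energy between the minima at the two ends of the path at B3LYP-D3(BJ)/def2-SVP in the gas phase.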